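On seeing the structures, the first thought would be that one group has changed its seat. The step is drawn as `C=[C:7]=[CH:3][C:1](C)(O)[CH:6]=O>>C=[C:7]([CH:6]=O)/[CH:3]=[C:1](/C)O`.

C6, the carbon of the formyl group, is bonded to C1 on the left and to C7 on the right. C1-C6 breaks and C7-C6 forms. C1-C3 rises to a double bond, and C7-C3 drops to a single bond. C1 keeps its methyl and hydroxyl groups and becomes the carbon of an enol, and C7, the central carbon of the allene, keeps its methylene end. The forecaster pictured C6 bridging C1 and C7 in a cyclic arrangement of four atoms.

How hard should such a shift be? The forecaster reasoned that the hydroxyl group on C1 would help: positive character there should be stabilised by the oxygen lone pair as C1-C6 stretches. The forecaster expected the formyl carbonyl to accept negative character, giving a push-pull flavour that should lower the barrier. The forecaster judged that C7, as the centre of an allene, would accept the incoming carbon readily. The bridging geometry should cost energy, and the forecaster judged that the barrier would settle between these pulls.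

Where should the transition state lie on the path? The forecaster argued that the product gains conjugation and an enol, so the step should be strongly downhill. The forecaster concluded that the transition state should stand near the reactant, an early one. The lengths should go with that: the forecaster expected C1-C6 to be only moderately stretched and C7-C6 to be still long.

How high is the climb, then? Unless something else is named, an energy here is an electronic energy at ωB97M-V/def2-TZVP on geometries from B3LYP-D3(BJ)/def2-SVP in the gas phase, and a barrier is counted from the minimum at the reactant end of the path. For this shift of C6 the calculation gives a 56.8 kcal/mol barrier in electronic energy above the minimum at the reactant end of the path at ωB97M-V/def2-TZVP//B3LYP-D3(BJ)/def2-SVP in the gas phase. The blind forecast of 30.0 kcal/mol for the barrier in electronic energy above the minimum at the reactant end of the path at ωB97M-V/def2-TZVP//B3LYP-D3(BJ)/def2-SVP in the gas phase lies 26.8 kcal/mol under the calculated value. The same path carries a reaction energy in electronic energy between the minima at the two ends of the path at ωB97M-V/def2-TZVP//B3LYP-D3(BJ)/def2-SVP in the gas phase that comes to -21.0 kcal/mol.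

What do the two bonds to C6 look like at the top of the climb? In the optimised structures, the bond that breaks has C1-C6 at 1.54 Å at the reactant end of the path and then C1-C6 at 2.07 Å at the transition state. The forecast of 2.10 Å for C1-C6 is 0.03 Å longer than the calculated value and counts as a hit. For the bond that forms, the path offers C7-C6 at 1.50 Å at the product end of the path and C7-C6 at 2.10 Å at the transition state. The forecast of 2.30 Å for C7-C6 is 0.20 Å longer than the calculated value. C7-C6 at the transition state, 2.10 Å, and C1-C6, 2.07 Å, are about the same. The structure there has a single imaginary frequency of 642i cm-1. Of the stretching of the two forming and breaking bonds in the imaginary mode, C7-C6 makes up 59%.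

How far has each bond changed by that point? The bond orders are of Wiberg's kind, in the IAO basis and the charges are IAO charges, at B3LYP-D3(BJ)/def2-SVP. The two bonds to C6 carry a C7-C6 bond order of 0.37 at the transition state and a C1-C6 bond order of 0.33. In the three-carbon frame, the same structure has a C1-C3 bond order of 1.22 and a C7-C3 bond order of 1.25. Along the path the bonds change in one stage. C7-C6 stands at 35% of its change in bond order at the transition state, and C1-C6 stands at 65% of its change in bond order. C1-C6 is further along than C7-C6 at the transition state. The two changes show a synchronicity of 0.70 at the transition state. On average the two forming and breaking bonds stand at 50% of their change in bond order at the transition state. On the look of the transition state: the blind forecast that the transition state would be early does not hold: this is a central transition state.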